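In `CC(C)C1([S@](C)=O)CCCC1`, a methylsulfinyl group and an isopropyl group sit side by side on one carbon of a cyclopentane ring. The step as drawn is `C[CH:6](C)[C:4]1([S@:8](C)=[O:5])CCCC1>>C[C:6](C)=[C:4]1CCCC1.C[S:8][OH:5]`. The step drawn here, read from left to right, is a sulfoxide syn elimination. The ring carbon that bears both groups is C4: it is bonded to S8 of the sulfinyl group, to C6 of the isopropyl group and to two ring methylene carbons. S8 carries a methyl group and O5, with the sulfur-oxygen bond drawn double, and the reactant is drawn with a defined configuration at this sulfur. C6 carries two methyl groups and H6. The product side holds two separate molecules. One is the alkene `C[C:6](C)=[C:4]1CCCC1`, isopropylidenecyclopentane, where C6-C4 rises to a double bond and each of these two atoms is bonded to three carbons. The other is `C[S:8][OH:5]`, methanesulfenic acid, where the sulfur-oxygen bond is drawn single and O5 bears the former H6. H6 passes from C6 to O5: H6-C6 breaks and H6-O5 forms. C4-S8 breaks as well, and S8 is drawn with no stereocentre on the product side. All energies are electronic energies in the gas phase; one set of geometries, optimised at B3LYP-D3(BJ)/def2-SVP, serves both levels; by reaction energy is meant the difference between the separate, relaxed molecules of the two sides. This step's reaction energy is -1.9 kcal/mol at B3LYP/def2-SVP and 9.6 kcal/mol at B3LYP-D3(BJ)/def2-SVP, a shift of +11.5 kcal/mol; the reaction energy's sign turns between the two levels. For this class (121 counted steps), the median shift is +8.4 kcal/mol and eight of ten fall between +6.2 kcal/mol and +11.4 kcal/mol; not among those counted, this step lies over that span. Given a further step of the class, add 8.4 kcal/mol to its reaction energy at B3LYP/def2-SVP to estimate the one at B3LYP-D3(BJ)/def2-SVP, with a margin of 3.0 kcal/mol, as far as that span reaches from the median; that margin is on the change of level alone. Applied to this step, the rule turns -1.9 kcal/mol into 6.5 kcal/mol (plus 8.4 kcal/mol); at B3LYP-D3(BJ)/def2-SVP the calculation gives 9.6 kcal/mol; the two values lie 3.1 kcal/mol apart, outside the margin; taken over unchanged, the value at B3LYP/def2-SVP would lie 11.5 kcal/mol from the one at B3LYP-D3(BJ)/def2-SVP.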